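In `CCC[n:1]1[n:3][n:4][c:2](-c2ccccc2)[n:5]1>>CCC[N-:1][N+:5]#[C:2]c1ccccc1.[N:3]#[N:4]` the bonds to be broken are C2-N4 and N1-N3, and no bond has to be made. The reactant `CCC[n:1]1[n:3][n:4][c:2](-c2ccccc2)[n:5]1` is a tetrazole: a five-membered ring of four nitrogen atoms and one carbon atom, closed in the sequence N1, N3, N4, C2, N5. The propyl group stands on N1 and the phenyl group on C2, while N3, N4 and N5 carry no substituent. N3 and N4 are neighbours in the ring, so C2-N4 and N1-N3 are the two ring bonds that flank the same pair of atoms. Cutting both releases that pair as one unit, the dinitrogen `[N:3]#[N:4]`, drawn with a triple bond between N3 and N4. N5 is bonded to both N1 and C2 on each side of the arrow, and the open chain of these three atoms is what remains of the ring. In `CCC[N-:1][N+:5]#[C:2]c1ccccc1` as drawn, C2 and N5 share a triple bond, N5 bears a formal positive charge and N1 a formal negative charge. These two formal charges cancel, so one neutral molecule gives two neutral molecules. The propyl group stays on N1 and the phenyl group stays on C2, and neither substituent bond is among the bonds that change. Read from right to left, the arrow shows dinitrogen joining the two ends of the chain, N4 to C2 and N3 to N1. What the drawing leaves open is the height of the transition state that connects the ring to the two fragments.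

Each number in a solvent rests on single points at the gas-phase geometries, in electronic energy at B3LYP-D3(BJ)/def2-SVP, and is set against the gas phase; the barrier is counted from the minimum at the reactant end of the path; up to 0.5 kcal/mol counts as about the same. For this loss of N3 and N4 from the ring, the calculation gives a barrier of 44.3 kcal/mol in the gas phase. The conductor-like model raises the barrier by 2.9 kcal/mol in acetonitrile and raises it by 1.7 kcal/mol in toluene. SMD raises the barrier by 4.1 kcal/mol in acetonitrile and raises it by 2.6 kcal/mol in toluene. For acetonitrile SMD leaves the barrier 1.2 kcal/mol above the conductor-like model's, the larger of the two gaps between the models. Charges are IAO charges. The labelled atoms are the ring atoms of the tetrazole as drawn, N1, N3, N4, N5 and C2, and at them C2-N4 and N1-N3 break, and C2-N5 and N3-N4 gain bond order. At the transition state the labelled atoms bear 0.48 e less charge, signs aside, than at the reactant end of the path. Take 100 steps computed alike whose labelled atoms bear over 0.10 e less charge, signs aside, at the transition state: acetonitrile in the conductor-like model lowers the barrier in 31 of them, leaves it about the same in 36 and raises it in 33; this step is among the 33 with the higher barrier; in SMD acetonitrile raises this step's barrier.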